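Exam question: trace the step `COC(=O)[C:9]#[N+:8][N-:7]C.C/[CH:4]=[CH:5]/CO>>COC(=O)[C:9]1=[N:8][N:7](C)[C@@H:5](CO)[C@@H:4]1C` along its path from the reactant end to the product end, and state where its transition state lies and how its two new bonds are timed.

Two bonds have to be made, C9-C4 and N7-C5. C4-C5, a double bond on the left, drops to a single bond. C9-N8 is drawn triple on the left and double on the right, and N7-N8 is drawn as a single bond on both sides.

In the first reactant, a chain of three atoms runs from C9 through N8 to N7. C9 carries the ester group, N8 bears a positive formal charge, and N7 bears a negative formal charge and a methyl group. In the second reactant, C4 carries a methyl group and C5 a hydroxymethyl group. C9 is joined to C4 and N7 to C5, so a ring closes. As drawn, it holds five atoms: C9, N8, N7, C5 and C4. In the product, each of these substituents stays on its atom, neither N7 nor N8 bears a formal charge, and C4 and C5 are stereocentres.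

As drawn, from left to right, this step is a 1,3-dipolar cycloaddition of a nitrile imine to an alkene.

What the structures leave open is how these changes are spread along the path. Here the level is B3LYP-D3(BJ)/def2-SVP in the gas phase, energies are told in electronic energy and a barrier is measured from the complex of the two partners, save where something else is named. By bond order is meant the Wiberg bond order in the IAO basis, by charge the IAO charge.

The atoms to watch are C9 and C4 on one side of the new ring, N7 and C5 on the other. 2% of the way along the stretch of the path in which the bonds change, the electronic energy at B3LYP-D3(BJ)/def2-SVP in the gas phase lies 7.9 kcal/mol above the complex of the two partners; C9-C4 measures 2.59 Å (bond order 0.07), N7-C5 measures 2.87 Å (0.04).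

Where does the transition state lie? The transition state comes at 24% of the stretch of the path in which the bonds change.

How far have the bond changes come there? Judged by how far the bond changes have come at the transition state, 20% on average (under 40% early, over 60% late), the transition state is early; the per cent of the stretch says where it lies on the way, which is another measure.

How high does the transition state stand? The calculation finds a barrier that comes to 10.5 kcal/mol in electronic energy above the complex of the two partners at B3LYP-D3(BJ)/def2-SVP in the gas phase. Beside it stands a barrier that comes to 12.8 kcal/mol in electronic energy above the complex of the two partners at ωB97M-V/def2-TZVP//B3LYP-D3(BJ)/def2-SVP in the gas phase.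

Do the two new bonds form together or one after the other? Along the path N7-C5 lags behind C9-C4. C9-C4 reaches half of its change at 39% of the stretch of the path in which the bonds change, and N7-C5 reaches half of its change at 57% of that stretch. Along the path the bonds change in one stage.

The atoms to look at once more are C9 and C4, then N7 and C5. 97% of the way along the stretch of the path in which the bonds change, the electronic energy at B3LYP-D3(BJ)/def2-SVP in the gas phase lies 40.8 kcal/mol below the complex of the two partners; C9-C4 measures 1.52 Å (bond order 0.97), N7-C5 measures 1.71 Å (0.84).

The point at 97% of that stretch is not the path's end: its energy stands 17.9 kcal/mol above the minimum at the product end of the path. The step has a -58.7 kcal/mol reaction energy in electronic energy between the minima at the two ends of the path at B3LYP-D3(BJ)/def2-SVP in the gas phase.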